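`COC(OC)c1cccc(-[c:6]2[n:3][s:7][c:9](=O)[o:1]2)c1`

Student: What happens to this ring when it loses carbon dioxide, and how high is the way over?

Tutor: Let us start with what the drawing tells you. The reactant holds a five-membered ring. Going round it you meet C6, N3, S7, C9 and O1. C6 bears a benzene ring, and that benzene ring carries a dimethoxymethyl group in the meta position. C9 bears an exocyclic carbonyl oxygen. N3 and S7 bear no substituent, and O1 is bonded to both C6 and C9. Here is the whole step: `COC(OC)c1cccc(-[c:6]2[n:3][s:7][c:9](=O)[o:1]2)c1>>COC(OC)c1cccc([C:6]#[N+:3][S-:7])c1.O=[C:9]=[O:1]`.

As drawn, from left to right, this step is a loss of carbon dioxide from a 1,3,4-oxathiazol-2-one to a nitrile sulfide.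

Now read the two sides against each other. Two bonds break, C6-O1 and S7-C9. On the right, carbon dioxide holds C9, O1 and the carbonyl oxygen, and C9-O1 is a double bond there. In the other product C6 and N3 are joined by a triple bond, with the benzene ring still on C6. S7 stays bonded to N3, and the drawing puts a positive formal charge on N3 and a negative one on S7. What the drawing leaves open is the path itself: how the two breaks are timed, where the transition state stands and how much energy it costs.

We need a convention for the energies. Unless something else is named, an energy here is an electronic energy at B3LYP-D3(BJ)/def2-SVP in the gas phase, and a barrier is counted from the minimum at the reactant end of the path. By bond order is meant the Wiberg bond order in the IAO basis. The path runs in one stage.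

Follow C6-O1 and S7-C9 along the path. In the calculation, 25% into the stretch of the path in which the bonds change, the electronic energy at B3LYP-D3(BJ)/def2-SVP in the gas phase stands at 25.7 kcal/mol above the minimum at the reactant end of the path; C6-O1 is 1.78 Å long (bond order 0.62), S7-C9 is 2.00 Å long (0.78).

Do the two bonds break together or one after the other? Along the path C6-O1 changes before S7-C9. At which point does each bond reach half of its change? C6-O1 reaches half of its change at 32% of the stretch of the path in which the bonds change, and S7-C9 reaches half of its change at 48% of that stretch.

Where on the path does the transition state lie? The transition state lies at 48% of that stretch. How high is it? The calculation gives a 33.4 kcal/mol barrier in electronic energy above the minimum at the reactant end of the path at B3LYP-D3(BJ)/def2-SVP in the gas phase. Beside it stands a 41.0 kcal/mol barrier in electronic energy above the minimum at the reactant end of the path at ωB97M-V/def2-TZVP//B3LYP-D3(BJ)/def2-SVP in the gas phase.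

How far have the two breaking bonds come at the transition state? The two breaking bonds have made 62% of their change in bond order at the transition state, on average: by that measure (under 40% early, over 60% late) it is late; where it lies on the way, in per cent of the stretch, is another measure. Which of the two is further on there? At the transition state, C6-O1 is further along than S7-C9.

Turn again to C6-O1 and S7-C9. On the computed path, 49% into the stretch of the path in which the bonds change, the electronic energy at B3LYP-D3(BJ)/def2-SVP in the gas phase stands at 33.4 kcal/mol above the minimum at the reactant end of the path; C6-O1 is 2.07 Å long (bond order 0.25), S7-C9 is 2.20 Å long (0.51).

The point at 49% of that stretch is not the path's end: its energy stands 25.1 kcal/mol above the minimum at the product end of the path. The calculation gives a reaction energy of 8.3 kcal/mol in electronic energy between the minima at the two ends of the path at B3LYP-D3(BJ)/def2-SVP in the gas phase.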